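Notes to self on the allyl vinyl ether `C=CCOC(=C)c1ccc(Cl)cc1`, with labels `Clc1ccc([C:2]([O:5][CH2:4][CH:6]=[CH2:3])=[CH2:7])cc1`. Start with what sits where. C2 carries three things: the para-chlorophenyl ring, the ether oxygen O5 and the terminal methylene C7, to which it is drawn with a double bond. O5 is bonded on its other side to the methylene C4. C4 is attached to C6, and C6 is drawn with a double bond to the terminal methylene C3. The chlorine stands on the aryl ring opposite the carbon that holds C2, so it touches none of the reacting atoms directly.

The product is the ketone `C=CCCC(=O)c1ccc(Cl)cc1`, with labels `Clc1ccc([C:2](=[O:5])[CH2:7][CH2:3][CH:6]=[CH2:4])cc1`. Reading one drawing against the other: C7-C3 forms, and O5-C4 breaks. C2-O5 rises to a double bond, which is the new carbonyl group. C4-C6 rises to a double bond, giving the new terminal alkene. C7-C2 drops to a single bond. C6-C3 drops to a single bond. The chain C7, C2, O5, C4, C6, C3 has its two ends joined by the new bond, and at the saddle point the reacting atoms form a ring of six atoms, which the optimised structure has as a boat.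

Questions I want answered. How high is the barrier for this step? How does the number differ when other levels are evaluated as single points on the same set of optimised geometries? And what does the reaction energy come to?

Convention for everything below: what follows is electronic energy at B3LYP-D3(BJ)/def2-SVP in the gas phase wherever nothing else is named, with each barrier counted from the reactant at its lowest located minimum. For the geometry's own level the computed result is a barrier of 28.5 kcal/mol in electronic energy above the reactant at its lowest located minimum at B3LYP-D3(BJ)/def2-SVP in the gas phase. For the two sides of the step the same calculation finds a reaction energy in electronic energy between the separate, relaxed molecules of the two sides at B3LYP-D3(BJ)/def2-SVP in the gas phase that comes to -20.2 kcal/mol.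

Same functional name, next basis set. The single points yield a barrier of 27.0 kcal/mol in electronic energy above the reactant at its lowest located minimum at B3LYP-D3(BJ)/def2-TZVP//B3LYP-D3(BJ)/def2-SVP in the gas phase. Against the starting level, in electronic energy in the gas phase, the change from B3LYP-D3(BJ)/def2-SVP to B3LYP-D3(BJ)/def2-TZVP//B3LYP-D3(BJ)/def2-SVP lowers the barrier, counted from the reactant at its lowest located minimum, by 1.5 kcal/mol. The energy of reaction here is a reaction energy in electronic energy between the separate, relaxed molecules of the two sides at B3LYP-D3(BJ)/def2-TZVP//B3LYP-D3(BJ)/def2-SVP in the gas phase that comes to -20.1 kcal/mol.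

Next name in the series. Here I get a barrier of 31.6 kcal/mol in electronic energy above the reactant at its lowest located minimum at PBE0-D3(BJ)/def2-SVP//B3LYP-D3(BJ)/def2-SVP in the gas phase. As for the shift, in electronic energy in the gas phase, the change from B3LYP-D3(BJ)/def2-SVP to PBE0-D3(BJ)/def2-SVP//B3LYP-D3(BJ)/def2-SVP raises the barrier, counted from the reactant at its lowest located minimum, by 3.1 kcal/mol. Alongside it stands a reaction energy in electronic energy between the separate, relaxed molecules of the two sides at PBE0-D3(BJ)/def2-SVP//B3LYP-D3(BJ)/def2-SVP in the gas phase that comes to -21.4 kcal/mol.

Third name, first of its two basis sets. The saddle point now stands at a barrier of 35.2 kcal/mol in electronic energy above the reactant at its lowest located minimum at ωB97X-D/def2-SVP//B3LYP-D3(BJ)/def2-SVP in the gas phase. Referred to the geometry's own level, in electronic energy in the gas phase, the change from B3LYP-D3(BJ)/def2-SVP to ωB97X-D/def2-SVP//B3LYP-D3(BJ)/def2-SVP raises the barrier, counted from the reactant at its lowest located minimum, by 6.7 kcal/mol. Between reactant and product there is a reaction energy in electronic energy between the separate, relaxed molecules of the two sides at ωB97X-D/def2-SVP//B3LYP-D3(BJ)/def2-SVP in the gas phase that comes to -22.1 kcal/mol.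

Second of its basis sets. This set of single points has a barrier of 34.1 kcal/mol in electronic energy above the reactant at its lowest located minimum at ωB97X-D/def2-TZVP//B3LYP-D3(BJ)/def2-SVP in the gas phase. Again against the starting level, in electronic energy in the gas phase, the change from B3LYP-D3(BJ)/def2-SVP to ωB97X-D/def2-TZVP//B3LYP-D3(BJ)/def2-SVP raises the barrier, counted from the reactant at its lowest located minimum, by 5.6 kcal/mol. The final entry for my notes is a reaction energy in electronic energy between the separate, relaxed molecules of the two sides at ωB97X-D/def2-TZVP//B3LYP-D3(BJ)/def2-SVP in the gas phase that comes to -21.8 kcal/mol.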